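The question is this: of the two orientations in which the azomethine ylide `C=C/C=[N+](/[CH2-])C` can add across the alkyne `C#CCO`, which has the smaller barrier, and how do the two transition states compare?

Both paths start from the same pair of molecules and end in the same kind of ring. With labels on the reacting atoms, the partners are `C=C/[CH:2]=[N+:8](\C)[CH2-:3]` and `OC[C:7]#[CH:6]`. In the ylide, C2 carries the vinyl group and is drawn doubly bonded to N8, which bears a methyl group and the formal positive charge. C3 is a methylene end with the formal negative charge. In the alkyne, C6 carries a hydrogen and C7 carries the hydroxymethyl group. Each path is a single reaction step that joins the two ylide ends C2 and C3 to the two alkyne carbons. Two new bonds form on either path, and a ring of five atoms results, holding C2, N8, C3, C6 and C7. C2-N8 drops to a single bond, and C6-C7 goes from triple to double. The formal charges are gone in the neutral product.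

The fork lies in which alkyne carbon meets which ylide end. The substituted carbon at unsubstituted carbon path is drawn as `C=C/[CH:2]=[N+:8](\C)[CH2-:3].OC[C:7]#[CH:6]>>C=C[C@@H:2]1[N:8](C)[CH2:3][C:7](CO)=[CH:6]1`. Here C2, the substituted ylide end, forms C2-C6 with the unsubstituted alkyne carbon, and C3-C7 closes the ring. The product is `C=C[C@H:2]1[CH:6]=[C:7](CO)[CH2:3][N:8]1C`, in which the carbon with the hydroxymethyl group is bonded to C3. The substituted carbon at substituted carbon path is drawn as `C=C/[CH:2]=[N+:8](\C)[CH2-:3].OC[C:7]#[CH:6]>>C=C[C@@H:2]1[N:8](C)[CH2:3][CH:6]=[C:7]1CO`. Here C2-C7 forms and C3-C6 closes the ring. The product is `C=C[C@H:2]1[C:7](CO)=[CH:6][CH2:3][N:8]1C`, in which the carbon with the hydroxymethyl group is bonded to C2, the carbon with the vinyl group. The two products differ only in that position.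

What stays open can be put as questions. How far have the new bonds come at each transition state? How high is each barrier, and what gap lies between the two? Do the two new bonds of a path keep pace with each other?

In both transition states the reacting atoms form a ring of five atoms. To follow the bonds into that ring, a scale is needed: the bond orders are of Wiberg's kind, in the IAO basis, at B3LYP-D3(BJ)/def2-SVP. Take the substituted carbon at unsubstituted carbon path. C2-C6 stands at 18% of its change in bond order at the transition state of the substituted carbon at unsubstituted carbon path, and C3-C7 stands at 20% of its change in bond order. Does either bond stand out on this path? At the transition state of the substituted carbon at unsubstituted carbon path, C3-C7 and C2-C6 are about equally far along. The other orientation has its own pair of bonds. C2-C7 stands at 14% of its change in bond order at the transition state of the substituted carbon at substituted carbon path, and C3-C6 stands at 21% of its change in bond order.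

Now the energies. Unless something else is named, barriers are counted from the separated molecules and given in electronic energy, in the gas phase, at ωB97M-V/def2-TZVP//B3LYP-D3(BJ)/def2-SVP. Both paths start from one pair of molecules, and the barrier in electronic energy above the separated molecules at ωB97M-V/def2-TZVP//B3LYP-D3(BJ)/def2-SVP in the gas phase on the substituted carbon at unsubstituted carbon path, -1.7 kcal/mol, and that on the substituted carbon at substituted carbon path, -1.6 kcal/mol, are about the same. What gap does that leave? The barrier in electronic energy above the separated molecules at ωB97M-V/def2-TZVP//B3LYP-D3(BJ)/def2-SVP in the gas phase of the substituted carbon at substituted carbon path and that of the substituted carbon at unsubstituted carbon path lie 0.1 kcal/mol apart, which counts as about the same. On the fork itself, the substituted carbon at unsubstituted carbon path and the substituted carbon at substituted carbon path lie too close to name a winner.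

What of the two transition states side by side? Where do they stand along their paths? The transition state is early in both paths, and the mean share of their change in bond order that the two forming bonds have made at the transition state of the substituted carbon at unsubstituted carbon path, 19%, and that at the transition state of the substituted carbon at substituted carbon path, 18%, are about the same. How evenly do the two new bonds share the change within each path? The synchronicity at the transition state of the substituted carbon at substituted carbon path, 0.80, is smaller than that at the transition state of the substituted carbon at unsubstituted carbon path, 0.95. And the two products, with their one difference of position? The reaction energy in electronic energy between the separate, relaxed molecules of the two sides at ωB97M-V/def2-TZVP//B3LYP-D3(BJ)/def2-SVP in the gas phase on the substituted carbon at unsubstituted carbon path, -84.9 kcal/mol, and that on the substituted carbon at substituted carbon path, -85.1 kcal/mol, are about the same. A second pair of barriers comes from the method used for the geometries: the barrier in electronic energy above the separated molecules at B3LYP-D3(BJ)/def2-SVP in the gas phase on the substituted carbon at unsubstituted carbon path, -3.3 kcal/mol, and that on the substituted carbon at substituted carbon path, -3.6 kcal/mol, are about the same.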